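`O=C=N[CH2:9][CH:7]=[O:4]`

Three atoms make up the ring in which bonds break and form: the methylene carbon C9, the aldehyde carbon C7 and the aldehyde hydrogen H7. In the reactant `O=C=N[CH2:9][CH:7]=[O:4]`, C9 is bonded to C7, and C7 carries H7 and the oxygen O4. C9 and H7 are both attached to C7 and have no bond to each other. At the transition state the reacting atoms close a ring of three atoms.

What has to happen is read from the whole reaction, `O=C=N[CH2:9][CH:7]=[O:4]>>[O+:4]#[C-:7].O=C=N[CH3:9]`. The bond C9-C7 breaks, so the carbonyl carbon leaves the chain. The bond C7-H7 breaks as well. A new bond, C9-H7, forms, and the hydrogen ends up on the methylene carbon, which thereby becomes a methyl group. The products are carbon monoxide, `[C-]#[O+]`, and methyl isocyanate, `CN=C=O`. The isocyanate group on the nitrogen is drawn the same on both sides.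

Three questions are open. Does the hydrogen travel in the same stage in which the carbon chain is cut? Where on the path does the transition state lie? How high is the barrier?

Two conventions come in here. For the energies, barriers are counted from the minimum at the reactant end of the path; unless something else is named they are given in electronic energy, in the gas phase, at B3LYP-D3(BJ)/def2-SVP. For the bonds, the bond orders are of Wiberg's kind, in the IAO basis.

On the number of stages the answer is short: the path runs in one stage.

Now the path itself, walked from the reactant end. The thing to look at is the triangle: how long is the carbon-carbon edge, and where does H7 stand between its two carbons? The calculation finds that at 25% of the stretch of the path in which the bonds change the electronic energy at B3LYP-D3(BJ)/def2-SVP in the gas phase is 58.9 kcal/mol above the minimum at the reactant end of the path, with C9-H7 at 2.28 Å (bond order 0.01), C7-H7 at 1.09 Å (0.91), C9-C7 at 2.10 Å (0.68).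

Where is the top of the path? In the calculation, the transition state lies at 38% of the stretch of the path in which the bonds change. Measured on the bonds, judged by how far the bond changes have come, the transition state is early.

How do the three edges of the ring compare at that point? For the carbon-carbon edge and the old bond to hydrogen, C9-C7 is further along than C7-H7 at the transition state. For the new bond to hydrogen, at the transition state, C9-H7 is less advanced than C9-C7.

Each edge also has a midpoint of its own on the path. For the chain, C9-C7 is half changed at 45% of the stretch of the path in which the bonds change. For the two bonds to hydrogen, C7-H7 is half changed at 54% of that stretch, and C9-H7 is half changed at 55% of that stretch.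

Beyond the top, the place to watch is H7 again, along with the distance between the two carbons that were once joined. The optimised path shows that at 76% of the stretch of the path in which the bonds change the electronic energy at B3LYP-D3(BJ)/def2-SVP in the gas phase is 21.5 kcal/mol above the minimum at the reactant end of the path, with C9-H7 at 1.10 Å (bond order 0.79), C7-H7 at 1.61 Å (0.14), C9-C7 at 2.53 Å (0.11).

That leaves the height. The path's own top gives a barrier in electronic energy above the minimum at the reactant end of the path at B3LYP-D3(BJ)/def2-SVP in the gas phase that comes to 79.4 kcal/mol. A single-point energy on the same geometries gives a barrier in electronic energy above the minimum at the reactant end of the path at ωB97M-V/def2-TZVP//B3LYP-D3(BJ)/def2-SVP in the gas phase that comes to 84.0 kcal/mol.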